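Which bonds are made and broken in this step, and what stands on each side of the arrow: `CC(C)[C@@H]1[C@@H]([N+](=O)[O-])[C@H:7]2[N:3]=[N:8][C@:5]1(C)[N:1]=[N:4]2>>CC(C)[C@@H]1[C@@H]([N+](=O)[O-])[CH:7]=[N:3][N:8]=[C:5]1C.[N:4]#[N:1]`?

Two bonds have to break, C5-N1 and N4-C7. The step drawn here, read from left to right, is a retro-Diels-Alder loss of dinitrogen from the bicyclic adduct of an azine and an alkene.

The left side holds one molecule, a bicycle with C5 and C7 as its bridgeheads. Three bridges of two atoms each join these two carbons. One bridge runs from C7 through N3 and N8 to C5, with a double bond between the two nitrogens. The second runs from C7 through N4 and N1 to C5, again with a double bond between the two nitrogens. The third is made of two ring carbons, each with one hydrogen. The ring carbon bonded to C7 carries the nitro group, with a formal plus charge on its nitrogen and a formal minus charge on one oxygen. The ring carbon bonded to C5 carries the isopropyl group. C5 itself bears a methyl group, and C7 bears a hydrogen.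

The right side holds two molecules. One is dinitrogen, made of N1 and N4. The other is a six-membered ring of C7, N3, N8, C5 and the two carbons of the third bridge. Every bond on the right joins atoms that are already bonded on the left, and the remaining changes are changes of bond order. N1-N4 rises to a triple bond. C7-N3 rises to a double bond, and so does C5-N8, while N3-N8 drops to a single bond.

The geometries come from B3LYP-D3(BJ)/def2-SVP and stay the same at both levels; the energies are electronic, in the gas phase; by reaction energy is meant the difference between the separate, relaxed molecules of the two sides. For this step the calculation gives a reaction energy of -38.6 kcal/mol at B3LYP/def2-SVP and of -32.7 kcal/mol at B3LYP-D3(BJ)/def2-SVP; the shift is +5.9 kcal/mol. Over 538 counted steps of this class, the same change of level shifts the reaction energy by +5.4 kcal/mol in the median, by +4.8 kcal/mol to +5.9 kcal/mol in eight of ten; this step is among those counted and lies at the upper end of that span. For a further step in this class, its reaction energy at B3LYP/def2-SVP plus 5.4 kcal/mol stands for the one at B3LYP-D3(BJ)/def2-SVP, with a margin of 0.6 kcal/mol (how far the span above reaches from its median); that margin is on the change of level alone. Worked on this step, -38.6 kcal/mol plus 5.4 kcal/mol makes -33.2 kcal/mol; the value computed at B3LYP-D3(BJ)/def2-SVP is -32.7 kcal/mol, a gap of 0.5 kcal/mol, inside the margin.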